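The chlorine atom is the one substituent in `[CH2:5]=[CH:7]/[CH:3]=[CH:9]\[C:2](=[CH2:6])Cl`. It stands on C2, an inner carbon of an open chain, and C2 carries the methylene end C6 through a double bond. The other end of the chain, C5, is also a methylene end and bears no group; its neighbour C7 bears one hydrogen, as do C3 and C9 further along. With labels the molecule reads `Cl[C:2](/[CH:9]=[CH:3]\[CH:7]=[CH2:5])=[CH2:6]`. Its six carbon atoms run in the order C6, C2, C9, C3, C7, C5. Three double bonds lie in this chain, joining C6 to C2, C9 to C3 and C7 to C5, and the single bonds between them join C2 to C9 and C3 to C7. The double bond between C9 and C3 is drawn cis, with C2 and C7 on the same side of it.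

The whole change is drawn as one step: `Cl[C:2](/[CH:9]=[CH:3]\[CH:7]=[CH2:5])=[CH2:6]>>Cl[C:2]1=[CH:9][CH:3]=[CH:7][CH2:5][CH2:6]1`. C5-C6 forms and joins the two methylene ends, and a ring closes. C5-C7 drops to a single bond, C3-C9 drops to a single bond and C2-C6 drops to a single bond. C7-C3 rises to a double bond and C9-C2 rises to a double bond. One bond forms and none breaks; the other five changes are changes of order.

The product is `ClC1=CC=CCC1`, a ring of six carbon atoms with two double bonds. Labelled, it reads `Cl[C:2]1=[CH:9][CH:3]=[CH:7][CH2:5][CH2:6]1`. The chlorine atom stays on C2, which is now a ring carbon with a double bond to C9 and a single bond to C6. C5 and C6 are neighbouring methylene groups of the ring, and no hydrogen has changed its carbon.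

This reaction's class has a card, which rests on 39 reactions of our own computing; each is, as drawn, a 6 pi electrocyclic ring closure, and has a path that joins its two ends; all of them start from a 2-substituted hexatriene. Energies are electronic energies at ωB97M-V/def2-TZVP//B3LYP-D3(BJ)/def2-SVP in the gas phase; a barrier counts from the minimum at the reactant end of the path. On the card the middle eight tenths of the barriers run from 21.2 kcal/mol to 24.1 kcal/mol, around a median of 22.8 kcal/mol. How far such an estimate carries, the members show: left out in turn and given the median of the others, they are missed by 1.0 kcal/mol on the mean; for 90% of them the estimate lies within two kcal/mol. Left out in its turn, this reaction is given 22.8 kcal/mol. The calculation gives a barrier of 24.0 kcal/mol. This barrier lies at the upper edge of the span in which eight of ten of the card's barriers lie. The estimate came out 1.2 kcal/mol too low, a miss about as large as the card's mean error of 1.0 kcal/mol. At the saddle point, for C5-C6 eight of ten of the card's reactions have 2.27 Å to 2.29 Å, the card estimates 2.28 Å, and the calculation gives 2.28 Å. By how far its bonds have changed, this is a central transition state.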